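Around the reacting atoms of `CC(=O)c1ccc(-c2ccc[n:6][c:4]2[N:2]=[N+:5]=[N-:3])cc1>>CC(=O)c1ccc(-c2ccc[n:6]3[c:4]2[n:2][n:5][n:3]3)cc1` sit an azide group, on C4, and the ring nitrogen N6, the direct neighbour of C4 in a pyridine ring. The step drawn here, read from left to right, is an azide-tetrazole ring closure.

The azide is a chain of three nitrogens: N2 is bonded to C4, N5 stands in the middle with a formal plus charge, and N3 is the open end with a formal minus charge. N6 carries no hydrogen and no substituent; its two bonds go to C4 and to an unlabelled ring carbon that bears a hydrogen. On its other side, C4 is bonded to a ring carbon that carries a phenyl ring, and that phenyl ring has an acetyl group at the opposite position. The phenyl ring and the acetyl group hold no labelled atom, and both are drawn the same on the two sides of the arrow.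

The open end of the chain has to reach back to the ring nitrogen: N6-N3 forms, and it is the one new bond of the step. As drawn, nothing breaks. C4-N2, a single bond in the azide as drawn, gains double-bond character. N5-N3 is drawn as a double bond in the azide and remains a bond between those two atoms. The product carries a new five-membered ring of N6, C4, N2, N5 and N3, four nitrogens and one carbon, and this ring shares C4 and N6 with the six-membered ring. N6 now bears three ring bonds, and N3 sits between N5 and N6.

Barriers from the reactant at its lowest located minimum, in electronic energy, in the gas phase, on geometries optimised at B3LYP-D3(BJ)/def2-SVP. At B3LYP-D3(BJ)/def2-SVP this step's barrier is 19.4 kcal/mol, at ωB97M-V/def2-TZVP 19.6 kcal/mol: a move by +0.2 kcal/mol. Of its class 355 steps are computed alike: for them that move has a median of -0.4 kcal/mol, and eight of ten lie between -1.0 kcal/mol and +0.8 kcal/mol: this step lies inside that span. A small median move, -0.4 kcal/mol: on a next step of this class computed alike allow for 1.2 kcal/mol around the barrier at B3LYP-D3(BJ)/def2-SVP with the median added: so near the sum came to the barrier at ωB97M-V/def2-TZVP in eight of ten or more of these steps. For this step too the sum came within the allowance: 19.0 kcal/mol, 0.6 kcal/mol from its barrier at ωB97M-V/def2-TZVP.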